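I can see a diazo compound and an alkyne here, but what actually happens between them, and how high is the barrier?

Let us take it slowly and begin with the drawing. Here is the reaction: `COC(=O)[C:4](C(=O)OC)=[N+:5]=[N-:7].c1cc([C:6]#[CH:3])co1>>COC(=O)[C:4]1(C(=O)OC)[N:5]=[N:7][C:6](c2ccoc2)=[CH:3]1`

On the left, C4 carries two methyl ester groups, each attached through its carbonyl carbon, and no hydrogen. C4 is double-bonded to N5, which bears the formal positive charge, and N5 is double-bonded to N7, the terminal nitrogen, which bears the formal negative charge. In the second molecule, C6 carries the furan ring, and C3, the other end of the triple bond, carries one hydrogen.

As drawn, from left to right, this step is a 1,3-dipolar cycloaddition of a diazo compound to an alkyne.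

Now compare the two sides of the arrow. Two bonds form: C4-C3 and N7-C6. So C4, the carbon with the ester groups, ends up joined to C3, the carbon with the hydrogen, while N7 ends up joined to C6, the carbon with the furan ring. Those two new bonds close a ring of five atoms: C4, N5, N7, C6 and C3. As drawn in the product, C4-N5 is a single bond, N5 and N7 are joined by a double bond, and C3-C6 is a double bond where the alkyne had a triple bond. Both ester groups stay on C4, the furan ring stays on C6 and the hydrogen stays on C3.

The drawing is silent on energies and on the path, so for those we turn to the calculation. Here the level is B3LYP-D3(BJ)/def2-SVP in the gas phase, energies are told in electronic energy and a barrier is measured from the complex of the two partners, save where something else is named. Bond orders are Wiberg bond orders in the IAO basis.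

Let us walk along the path from the reactant end. The atoms to watch are C4 and C3, and N7 and C6. The point at 4% of the stretch of the path in which the bonds change has an electronic energy at B3LYP-D3(BJ)/def2-SVP in the gas phase of 18.2 kcal/mol above the complex of the two partners, with 2.51 Å for C4-C3 (bond order 0.07), 2.56 Å for N7-C6 (0.06).

Where does the transition state lie? 35% of the stretch of the path in which the bonds change lies before the transition state.

And how far have the two forming bonds come by then? Early or late is judged here by the bond orders: on average the two forming bonds have come 30% of their way at the transition state (early under 40%, late over 60%), which makes it early; the place on the way, in per cent of the stretch, is a second measure.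

How high is that transition state? The calculation finds a barrier of 26.4 kcal/mol at B3LYP-D3(BJ)/def2-SVP in the gas phase, in electronic energy, above the complex of the two partners, and beside it stands a barrier of 28.6 kcal/mol at ωB97M-V/def2-TZVP//B3LYP-D3(BJ)/def2-SVP in the gas phase, in electronic energy, above the complex of the two partners. The path has a single stage.

Look again at C4-C3 and N7-C6. The point at 97% of the stretch of the path in which the bonds change has an electronic energy at B3LYP-D3(BJ)/def2-SVP in the gas phase of 18.0 kcal/mol below the complex of the two partners, with 1.55 Å for C4-C3 (bond order 0.96), 1.55 Å for N7-C6 (0.98). The point at 97% of that stretch is not the path's end: its energy stands 11.7 kcal/mol above the minimum at the product end of the path. The step has a reaction energy of -29.7 kcal/mol at B3LYP-D3(BJ)/def2-SVP in the gas phase, in electronic energy, between the minima at the two ends of the path.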